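Which groups sit on or next to the reacting atoms? The step is drawn as `[CH2:3]=[NH+:8][CH2-:4].CC(=O)N(C)[CH:9]=[CH2:2]>>CC(=O)N(C)[C@H:9]1[CH2:4][NH:8][CH2:3][CH2:2]1`. In the first molecule, the methylene carbons C3 and C4 flank N8, which bears one hydrogen and a positive formal charge; C3 is double-bonded to N8, and C4 carries a negative formal charge. In the second molecule, C2 is a terminal methylene carbon double-bonded to C9, and C9 bears one hydrogen and an amide nitrogen. That nitrogen carries a methyl group and an acetyl group.

The step drawn here, read from left to right, is a 1,3-dipolar cycloaddition of an azomethine ylide to an alkene.

What stands on the product side? The product `CC(=O)N(C)[C@H:9]1[CH2:4][NH:8][CH2:3][CH2:2]1` is one neutral molecule with a saturated five-membered ring of C9, C4, N8, C3 and C2.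

Which bonds are new, and which are gone? Two bonds form: C3-C2 and C4-C9. As drawn, the double bonds are gone: C3-N8 drops to a single bond, and C2-C9 drops to a single bond.

What sits at the ring atoms of the product? C2, C3 and C4 are methylene carbons. N8 bears one hydrogen and no formal charge. C9 bears one hydrogen and the amide nitrogen, and it is a stereocentre, drawn in one configuration.

A reaction energy is the difference between the separate, relaxed molecules of the two sides; the comparison is of electronic energies in the gas phase; the two levels differ in how the energy is computed, not in the structures: the geometries are those of B3LYP-D3(BJ)/def2-SVP.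

For this step the calculation gives a reaction energy of -62.1 kcal/mol at B3LYP-D3(BJ)/def2-SVP and of -55.9 kcal/mol at B3LYP-D3(BJ)/def2-TZVP: the reaction energy shifts by +6.2 kcal/mol.

In this class, with 449 steps counted, the shift has a median of +6.7 kcal/mol, eight of ten from +5.9 kcal/mol to +8.0 kcal/mol; this step, one of those counted, lies inside that span.

On a further step of the class, add 6.7 kcal/mol to the value at B3LYP-D3(BJ)/def2-SVP, and the result estimates that step's reaction energy at B3LYP-D3(BJ)/def2-TZVP; 1.3 kcal/mol is the margin, that span's farthest reach from its median; it is the shift's spread that the margin measures: how near either level comes to the true value is another matter.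

Worked on this step, -62.1 kcal/mol plus 6.7 kcal/mol makes -55.4 kcal/mol; at B3LYP-D3(BJ)/def2-TZVP the calculation gives -55.9 kcal/mol, 0.5 kcal/mol away, inside the margin. This step's reaction energy is better taken from ωB97M-V/def2-TZVP, which on the same geometries gives -68.7 kcal/mol.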